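`CO[C:1]1=[CH:4][CH:8]=[CH:2][C@@H:9]1[SiH3:5]>>CO[C@@:1]1([SiH3:5])[CH:4]=[CH:8][CH:2]=[CH:9]1`

`C[C:1]1=[CH:4][CH:8]=[CH:2][C@@H:9]1[SiH3:5]>>C[C@@:1]1([SiH3:5])[CH:4]=[CH:8][CH:2]=[CH:9]1`

The two reactions drawn here belong to one class: read from left to right, each is a [1,5]-sigmatropic shift of a silyl group around a cyclopentadiene ring.

The single change between the two structures is the group on C1: a methoxy group in the methoxy member, a methyl group in the methyl member. Everything else is drawn alike. Each reactant is a cyclopentadiene, a five-membered carbon ring with the ring atoms C1, C4, C8, C2 and C9. C9 is the saturated ring carbon: it carries a hydrogen and the silyl group, whose silicon is Si5. In both members Si5-C1 forms and Si5-C9 breaks. C1 is bonded to C9 in the ring and is the atom that gains a bond. The changed group therefore sits directly on a reacting atom. The double bonds are redrawn as well: C1-C4 and C8-C2 each drop to a single bond, while C9-C2 and C4-C8 each rise to a double bond. Each product is again a cyclopentadiene, now with C1 as the saturated ring carbon, carrying the silyl group and the member's own group.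

The level B3LYP-D3(BJ)/def2-SVP and the gas phase apply to every barrier here; either member's barrier starts from the reactant at its lowest located minimum; gaps of 1.0 kcal/mol or less are left uncalled; both kinds of energy are computed on one set of geometries, optimised at B3LYP-D3(BJ)/def2-SVP, with the harmonic frequencies from there; the free energies are for 298.15 K, each molecule taken as an ideal gas at 1 atm.

For the methoxy member the barrier in electronic energy is 20.9 kcal/mol, for the methyl member it is 15.3 kcal/mol; the gap is 5.6 kcal/mol, and the lower barrier is the methyl member's.

In free energy the barrier is 21.2 kcal/mol for the methoxy member and 16.1 kcal/mol for the methyl member: the methyl member has the lower barrier, by 5.1 kcal/mol.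

Going from electronic energy to free energy, the barrier of the methoxy member moves by +0.3 kcal/mol, that of the methyl member by +0.8 kcal/mol; the gap, the methyl member's barrier less the methoxy member's, goes from -5.6 kcal/mol to -5.1 kcal/mol: a move of 0.5 kcal/mol.

Taking the counted pairs of the class together, 132 pairs of 107 reactions, a single barrier moves by a median of 0.5 kcal/mol, the gap of a pair by a median of 0.3 kcal/mol, signs left aside; eight of ten gaps stay within 0.6 kcal/mol; of the 98 pairs whose gap is called in electronic energy, the order in free energy is the same in 93, the reverse in none and too close to call in 5; this pair is one of those counted.

If a further pair of this class is in question, carry the gap over from electronic energy to free energy unchanged and allow 0.6 kcal/mol, which covers eight cases of ten; a barrier by itself moves by 0.5 kcal/mol in the median, more than a gap (0.3 kcal/mol) but less than twice as far; the 0.6 kcal/mol comes from the spread of the gaps' moves and says nothing of the error of the harmonic treatment.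

Worked on this pair: a move of 0.5 kcal/mol, within the allowance of 0.6 kcal/mol; and the order stands: the lower barrier is the methyl member's in electronic energy and in free energy.

How often such an estimate holds was counted on some computed cases of the class; for further cases it may hold less often.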